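The forecaster had before it the two drawn molecules, the list of bonds that change, and the question; it had no geometry, no energy and no number from the calculation. The reaction is `FC(F)(F)[C:9]#[N+:1][O-:8].C[C:5](F)=[CH2:6]>>C[C@@:5]1(F)[O:8][N:1]=[C:9](C(F)(F)F)[CH2:6]1`, and partner A is `[O-:8][N+:1]#[C:9]C(F)(F)F`, which bears N1, O8 and C9, and partner B is `[CH2:6]=[C:5](C)F`, which bears C5 and C6. As drawn, two new bonds close a ring: C9-C6 forms, and O8-C5 forms. The product `C[C@:5]1(F)[CH2:6][C:9](C(F)(F)F)=[N:1][O:8]1` is a ring of five atoms in which the fluorine and the methyl group stand on C5, next to the ring oxygen, and the trifluoromethyl group stands on C9.

The forecaster reasoned that the trifluoromethyl group would pull electron density away from C9. It reasoned that the fluorine and the methyl group on C5 would push electron density toward C6. The contact of C6 with C9 was therefore expected to be the main one, and the carbon-carbon distance at the saddle point was expected to be the shorter of the two. Both distances should, in the forecaster's view, still be long against finished single bonds. The forecaster thought that additions of this kind would meet a low intrinsic barrier, and it reasoned that this pairing of partners should keep the climb small. The forecaster argued that pi bonds would be exchanged for two sigma bonds with a large release of energy, so the saddle point should come early and the partners should be only mildly bent.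

The optimised saddle point is a ring of five reacting atoms, and it carries a single imaginary frequency of 389i cm-1. In this structure the carbon-carbon contact appears as a C9-C6 distance of 2.20 Å at the transition state. On that length, the forecast of 2.18 Å for C9-C6 came out 0.02 Å too short, which counts as a hit. The contact of the oxygen with the substituted carbon appears as an O8-C5 distance of 2.58 Å. The forecast of 2.42 Å for O8-C5 came out 0.16 Å too short. For scale, the finished ring has a C9-C6 distance of 1.50 Å at the product end of the path and an O8-C5 distance of 1.43 Å.

How far the electrons have moved is a separate question from the distances, and a convention is needed for it: charges are IAO charges and bond orders are Wiberg bond orders in the IAO basis, at B3LYP-D3(BJ)/def2-SVP. By that count, C9-C6 has made 28% of its change in bond order at the transition state, and O8-C5 has made 15% of its change in bond order. On average the two forming bonds stand at 22% of their change in bond order. The bonds of the starting molecules can be followed in the same way: the calculation has C9-N1 with a bond order of 2.09, C6-C5 with a bond order of 1.61 and O8-N1 with a bond order of 1.45. As to where the saddle point lies along the path, the blind forecast that the transition state would be early holds: the transition state is early. Regarding the flow of charge between the molecules, partner A has taken up 0.11 e of charge at the transition state.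

The energies need their own convention: unless something else is named, an energy here is an electronic energy at ωB97M-V/def2-TZVP on geometries from B3LYP-D3(BJ)/def2-SVP in the gas phase, and a barrier is counted from the complex of the two partners. The cost of bending each molecule into its shape at the saddle point was evaluated separately, and the electronic distortion energy of partner B at B3LYP-D3(BJ)/def2-SVP in the gas phase, 4.0 kcal/mol, is smaller than that of partner A, 16.3 kcal/mol. Against that cost stands an electronic interaction energy of -13.1 kcal/mol between the two distorted partners at the transition state at B3LYP-D3(BJ)/def2-SVP in the gas phase. The calculation also yields a barrier in electronic energy above the separated molecules at B3LYP-D3(BJ)/def2-SVP in the gas phase that comes to 7.1 kcal/mol. The ring closure itself comes with a reaction energy in electronic energy between the minima at the two ends of the path at ωB97M-V/def2-TZVP//B3LYP-D3(BJ)/def2-SVP in the gas phase that comes to -59.7 kcal/mol. What remains is the climb from the complex, for which the computed path has a barrier in electronic energy above the complex of the two partners at ωB97M-V/def2-TZVP//B3LYP-D3(BJ)/def2-SVP in the gas phase that comes to 16.4 kcal/mol. Set against this number, the blind forecast of 12.5 kcal/mol for the barrier in electronic energy above the complex of the two partners at ωB97M-V/def2-TZVP//B3LYP-D3(BJ)/def2-SVP in the gas phase came out 3.9 kcal/mol too low.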